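The forecaster could see the structures, the bonds that change, the level, the medium and what was asked. It could see no number of the calculation. I start where it started, with the drawing. The step as drawn is `CCOC(=O)C[C@@H:6]([CH2:3]C)[O:9][C:5](SC)=[S:1]>>CCOC(=O)C/[CH:6]=[CH:3]/C.CS[C:5](=[O:9])[SH:1]`. As drawn, from left to right, this step is a Chugaev elimination.

I read the reactant atom by atom. C6 carries O9 and one hydrogen. It also carries a methylene that leads to the ethyl ester. C3 is the methylene next to C6. It carries a methyl group, and H3 is one of its two hydrogens. O9 links C6 to C5. C5 holds S1 by a double bond and also bears a methylthio group.

Now the changes. H3-S1 forms. H3-C3 breaks. C6-O9 breaks. On the drawing, C3-C6 rises to a double bond, O9-C5 rises to a double bond, and C5-S1 drops to a single bond. One fragment is the alkene `C/[CH:3]=[CH:6]/CC(=O)OCC`. The other is `CS[C:5](=[O:9])[SH:1]`, with the former H3 on S1. I trace the atoms involved: S1, C5, O9, C6, C3, H3, and back to S1. That loop has six atoms.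

Now I follow what the forecaster thought. The forecaster reasoned that S1 would act as a soft, polarizable internal base. The forecaster expected hydrogen transfer to S1 to be comparatively easy, and it reasoned that the barrier would stay below that of an ordinary ester pyrolysis. The forecaster judged that the ester group one carbon from C6 would make the carbon-oxygen cleavage only a little harder. The forecaster concluded with one firm figure for the barrier. The forecaster expected a concerted but asynchronous transition state. C6-O9 should already be long, because cleavage at a secondary centre should lead. H3 should still sit fairly close to C3 and only part-way to S1. The forecaster guessed one length for each of these two bonds. The forecaster concluded that the transition state would be central.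

I turn to the calculation. The level is ωB97M-V/def2-TZVP//B3LYP-D3(BJ)/def2-SVP in the gas phase, the energies are given in electronic energy and a barrier is counted from the reactant at its lowest located minimum, unless something else is named. Across the step the calculation has a reaction energy that comes to 15.3 kcal/mol between the separate, relaxed molecules of the two sides, in electronic energy at ωB97M-V/def2-TZVP//B3LYP-D3(BJ)/def2-SVP in the gas phase. The climb comes out as a 42.7 kcal/mol barrier above the reactant at its lowest located minimum, in electronic energy at ωB97M-V/def2-TZVP//B3LYP-D3(BJ)/def2-SVP in the gas phase. The blind forecast of 35.0 kcal/mol for the barrier in electronic energy above the reactant at its lowest located minimum at ωB97M-V/def2-TZVP//B3LYP-D3(BJ)/def2-SVP in the gas phase was 7.7 kcal/mol too low.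

Now the geometry of the top of the climb. The optimised structure has a single imaginary frequency of 380i cm-1 and an angle H3-C3-C6-O9 of -10° at the transition state. H3-S1 makes up 46% of the stretching of the three forming and breaking bonds in the imaginary mode, C6-O9 makes up 33% of the stretching of the three forming and breaking bonds in the imaginary mode, and H3-C3 makes up 21% of the stretching of the three forming and breaking bonds in the imaginary mode.

I take the carbon-oxygen bond now. The path opens with C6-O9 at 1.46 Å at the reactant end of the path and reaches C6-O9 at 2.12 Å at the transition state. The forecast of 2.05 Å for C6-O9 was 0.07 Å too short, which counts as a hit.

On to the carbon that gives up its hydrogen. Here I have H3-C3 at 1.10 Å at the reactant end of the path and then H3-C3 at 1.21 Å at the transition state. The forecast of 1.35 Å for H3-C3 was 0.14 Å too long.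

For the sulfur side I note H3-S1 at 1.88 Å and H3-S1 at 1.35 Å at the product end of the path.

Charges are IAO charges and bond orders are Wiberg bond orders in the IAO basis, at B3LYP-D3(BJ)/def2-SVP. How far has each bond come? I read a bond order of 0.28 for C6-O9 at the transition state, a bond order of 0.62 for H3-C3 and a bond order of 0.27 for H3-S1. The bond order of C6-O9 at the transition state, 0.28, is smaller than that of H3-C3, 0.62. The remaining bonds of the loop show a bond order of 1.29 for C3-C6 at the transition state, a bond order of 1.51 for O9-C5 and a bond order of 1.30 for C5-S1. On O9 the path carries a charge of -0.32 e on O9 at the reactant end of the path and then a charge of -0.45 e on O9 at the transition state.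

Now the sequence. The path has a single stage. Along the path C6-O9 changes before H3-C3, and along the path H3-C3 and H3-S1 change together. C6-O9 has covered 69% of the way to its product bond order at the transition state. H3-C3 has covered 34% of the way to its product bond order, and H3-S1 has covered 27% of the way to its product bond order. The three forming and breaking bonds have made 43% of their change in bond order on average. The blind forecast that the transition state would be central holds: the transition state is central.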